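I start with the groups around the four-membered ring in `CC(=O)N(C)[C:4]1=[CH:8][C@@H:7](C)[O:6]1>>CC(=O)N(C)[C:4](/[CH:8]=[CH:7]/C)=[O:6]`. The ring of the starting material is made of O6, C4, C8 and C7, with its double bond between C4 and C8. O6 carries nothing beyond its two ring bonds, one to C4 and one to C7. C4 holds a nitrogen outside the ring. That nitrogen carries a methyl group and an acetyl group, so the carbonyl of the acetyl group stands one atom away from the ring. C8 has a single hydrogen. C7 has a hydrogen and a methyl group, and it is the one stereocentre in the molecule.

Now the other side of the arrow. The ring is gone and the carbons make an open chain: the methyl group, then C7, C8 and C4, with the nitrogen still on C4. O6 is bonded to C4 alone, as a carbonyl oxygen, so the nitrogen now carries two carbonyl groups. C7 and C8 are joined by a double bond drawn trans, with the methyl group and C4 on opposite sides, and the stereocentre at C7 is gone.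

Setting the two sides against each other gives the bond changes. O6-C7 breaks. O6-C4 rises to a double bond. C8-C7 rises to a double bond. C4-C8 drops to a single bond. The acetyl group, the methyl group on the nitrogen and the methyl group on C7 come through as drawn. How high is the barrier to this ring opening?

No structure was relaxed in a solvent: each number there rests on single points at the gas-phase geometries and is set against the gas phase; energies are electronic, at B3LYP-D3(BJ)/def2-SVP, the barrier counted from the minimum at the reactant end of the path; 0.5 kcal/mol or less counts as about the same. For the ring opening the calculation gives a barrier of 18.7 kcal/mol in the gas phase. For acetonitrile, the conductor-like model lowers the barrier by 1.5 kcal/mol; SMD lowers it by 1.2 kcal/mol. For toluene, the conductor-like model lowers the barrier by 0.8 kcal/mol; SMD lowers it by 0.5 kcal/mol: the second counts as about the same as in the gas phase. Of the two solvents in the conductor-like model, acetonitrile gives the lower barrier, by 0.7 kcal/mol. The charges are IAO charges. The labelled atoms are O6, C4, C8 and C7, the ring atoms of the starting material as drawn: O6-C7 breaks, O6-C4 and C8-C7 rise to double bonds, and C4-C8 drops to a single bond. At the transition state the labelled atoms bear 0.17 e more charge, signs aside, than at the reactant end of the path. In every 100 steps computed alike whose labelled atoms bear over 0.10 e more charge, signs aside, at the transition state, acetonitrile in the conductor-like model lowers the barrier in 64, raises it in 15 and leaves it about the same in 21: this step belongs to the 64 with the lower barrier; in SMD acetonitrile lowers this step's barrier.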